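Start with what sits on the reacting atoms in `CC(C)C[C:4](/[CH:2]=[N:5]/C)=[N+:8]=[N-:7]>>CC(C)C[c:4]1[cH:2][n:5](C)[n:7][n:8]1`: an isobutyl group on C4, one hydrogen on C2, a methyl group on N5. The step drawn here, read from left to right, is a ring closure of an alpha-diazoimine to a 1,2,3-triazole.

Now walk along the reactant with me. What do you meet at one end? The imine: N5 carries its methyl group and is doubly bonded to C2, and C2 carries its hydrogen. C2 is singly bonded to C4. C4 holds the isobutyl group through that group's methylene carbon, and C4 is doubly bonded to N8, the middle atom of the diazo group. N8 bears a formal positive charge. N7, at the other end, is doubly bonded to N8 and bears a formal negative charge. So the reactant is a neutral open chain of five atoms, N5, C2, C4, N8, N7, with a nitrogen at each end.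

Which atoms have to join? The two ends of that chain. N5-N7 forms; it is the one bond that forms in this step, and no bond breaks. What becomes of the bonds along the chain? Write the product with its double bonds localised and you can read it off: C2-C4 rises to a double bond, and N5-C2 and C4-N8 each drop to a single bond.

And what is new in the product? It is a neutral ring of five atoms. N5 now bears the methyl group and is bonded to both C2 and N7, while N7 and N8 have lost their formal charges. C4 still bears the isobutyl group, and C2 its hydrogen.

On geometries from B3LYP-D3(BJ)/def2-SVP throughout: electronic energies in the gas phase, with barriers from the reactant at its lowest located minimum. 10.3 kcal/mol at B3LYP-D3(BJ)/def2-SVP, 11.0 kcal/mol at B3LYP-D3(BJ)/def2-TZVP: this step's barrier moves by +0.7 kcal/mol between the two. Among the 64 steps of its class computed alike the median move is +1.0 kcal/mol; between +0.4 kcal/mol and +1.3 kcal/mol lie eight of ten: this step lies inside that span. In eight of ten or more of these steps the class's median, added to the barrier at B3LYP-D3(BJ)/def2-SVP, gave the barrier at B3LYP-D3(BJ)/def2-TZVP to within 0.6 kcal/mol: on a next step of the class computed alike allow for that much. Held against this step: the sum, 11.3 kcal/mol, lies 0.3 kcal/mol from the barrier at B3LYP-D3(BJ)/def2-TZVP, 11.0 kcal/mol: inside the allowance.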